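The question: for the step `C[C:4]#[N+:5][CH-:6]/[CH:3]=[C:2](/C=O)[CH3:7]>>C/[CH:4]=[N:5]/[CH:6]=[CH:3]\[C:2](C=O)=[CH2:7]`, how high is the barrier, and how far does that number differ from level to level of theory?

Start with the groups on the reacting atoms. C4, the carbon of the carbon-nitrogen triple bond, carries a methyl group and is bonded to N5, which bears the formal positive charge. N5 is bonded to C6, which bears the formal negative charge and a single hydrogen. C6 is joined to C3, and C3 is doubly bonded to C2. C2 carries an aldehyde group and the methyl carbon C7, and C7 holds H7. The chain from C7 to C4 runs through C2, C3, C6 and N5.

The step drawn here, read from left to right, is a [1,6] shift of hydrogen from a methyl group, cis to the dipole on the far carbon of the vinyl group, to the nitrile carbon of a C-vinyl nitrile ylide, giving a 2-azatriene.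

As drawn, H7-C7 breaks and H7-C4 forms. C7-C2 rises to a double bond, and so does C3-C6. C2-C3 drops to a single bond, and N5-C4 drops to a double bond.

The saddle point and the minima on both sides were optimised at B3LYP-D3(BJ)/def2-SVP in the gas phase, and each further level is a single point on those structures. Two questions are open. What does each further level do to the barrier, and what value does the barrier take at each one?

What follows is electronic energy at B3LYP-D3(BJ)/def2-SVP in the gas phase, with each barrier counted from the minimum at the reactant end of the path, wherever nothing else is named.

The shifts come before the values. The opening case is the other basis set under the geometry's own method. Set against B3LYP-D3(BJ)/def2-SVP, B3LYP-D3(BJ)/6-31G(d)//B3LYP-D3(BJ)/def2-SVP moves the barrier, counted from the minimum at the reactant end of the path, by 0.0 kcal/mol: the two values count as about the same; both barriers are in electronic energy in the gas phase. Next comes a new method on the geometry's own basis set. Set against B3LYP-D3(BJ)/def2-SVP, PBE0-D3(BJ)/def2-SVP//B3LYP-D3(BJ)/def2-SVP lowers the barrier, counted from the minimum at the reactant end of the path, by 1.6 kcal/mol; both barriers are in electronic energy in the gas phase. That same method then takes a new basis set. Set against B3LYP-D3(BJ)/def2-SVP, PBE0-D3(BJ)/def2-TZVP//B3LYP-D3(BJ)/def2-SVP lowers the barrier, counted from the minimum at the reactant end of the path, by 1.1 kcal/mol; both barriers are in electronic energy in the gas phase. A further method shares that basis set. Set against B3LYP-D3(BJ)/def2-SVP, ωB97X-D/def2-TZVP//B3LYP-D3(BJ)/def2-SVP raises the barrier, counted from the minimum at the reactant end of the path, by 1.1 kcal/mol; both barriers are in electronic energy in the gas phase. The remaining case has a method and a basis set of its own. Set against B3LYP-D3(BJ)/def2-SVP, M06-2X/6-311+G(d,p)//B3LYP-D3(BJ)/def2-SVP raises the barrier, counted from the minimum at the reactant end of the path, by 1.7 kcal/mol; both barriers are in electronic energy in the gas phase.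

The barriers themselves run in the same order, starting from the reference value, a barrier of 13.8 kcal/mol above the minimum at the reactant end of the path, in electronic energy at B3LYP-D3(BJ)/def2-SVP in the gas phase. Beside it stands a barrier of 13.8 kcal/mol above the minimum at the reactant end of the path, in electronic energy at B3LYP-D3(BJ)/6-31G(d)//B3LYP-D3(BJ)/def2-SVP in the gas phase. The next single point gives a barrier of 12.2 kcal/mol above the minimum at the reactant end of the path, in electronic energy at PBE0-D3(BJ)/def2-SVP//B3LYP-D3(BJ)/def2-SVP in the gas phase. Its partner gives a barrier of 12.7 kcal/mol above the minimum at the reactant end of the path, in electronic energy at PBE0-D3(BJ)/def2-TZVP//B3LYP-D3(BJ)/def2-SVP in the gas phase. Then comes a barrier of 14.9 kcal/mol above the minimum at the reactant end of the path, in electronic energy at ωB97X-D/def2-TZVP//B3LYP-D3(BJ)/def2-SVP in the gas phase. The sequence closes with a barrier of 15.5 kcal/mol above the minimum at the reactant end of the path, in electronic energy at M06-2X/6-311+G(d,p)//B3LYP-D3(BJ)/def2-SVP in the gas phase.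

What separates the two ends of the path? The reference value is a reaction energy that comes to -14.9 kcal/mol between the minima at the two ends of the path, in electronic energy at B3LYP-D3(BJ)/def2-SVP in the gas phase. Beside it stands a reaction energy that comes to -16.5 kcal/mol between the minima at the two ends of the path, in electronic energy at B3LYP-D3(BJ)/6-31G(d)//B3LYP-D3(BJ)/def2-SVP in the gas phase. The next single point gives a reaction energy that comes to -14.5 kcal/mol between the minima at the two ends of the path, in electronic energy at PBE0-D3(BJ)/def2-SVP//B3LYP-D3(BJ)/def2-SVP in the gas phase. Its partner gives a reaction energy that comes to -15.1 kcal/mol between the minima at the two ends of the path, in electronic energy at PBE0-D3(BJ)/def2-TZVP//B3LYP-D3(BJ)/def2-SVP in the gas phase. Then comes a reaction energy that comes to -18.3 kcal/mol between the minima at the two ends of the path, in electronic energy at ωB97X-D/def2-TZVP//B3LYP-D3(BJ)/def2-SVP in the gas phase. The sequence closes with a reaction energy that comes to -18.9 kcal/mol between the minima at the two ends of the path, in electronic energy at M06-2X/6-311+G(d,p)//B3LYP-D3(BJ)/def2-SVP in the gas phase.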